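Look at the groups on the reacting atoms in `[CH3:4][OH:9].CC(C)C[N:8]=[C:3](C)C>>[CH2:4]=[O:9].CC(C)C[NH:8][CH:3](C)C`. The step drawn here, read from left to right, is an uncatalysed transfer of two hydrogens from an alcohol to an imine.

On the left you have two molecules. Which one is the alcohol? That is methanol, `[CH3:4][OH:9]`: C4 carries O9 and three hydrogens, one of them named H4, and O9 carries H9. The imine, `C[C:3](C)=[N:8]CC(C)C`, has a double bond between C3 and N8. What sits on those two atoms? C3 bears two methyl groups, and N8 bears an isobutyl group. On the right you again have two molecules. One is formaldehyde, `[CH2:4]=[O:9]`, with two hydrogens on C4. The other is the amine `CC(C)C[NH:8][CH:3](C)C`, with a hydrogen on N8 and a hydrogen on C3. In it an isopropyl group, centred on C3, stands on N8. Which bonds are new on the product side? H4-C3 forms and H9-N8 forms. Which are gone? H4-C4 breaks and O9-H9 breaks. Where does each hydrogen go? H9 passes from O9 to N8, and H4 passes from C4 to C3. What about the bonds between the heavy atoms? C4-O9 rises to a double bond, and C3-N8 drops to a single bond.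

Reaction energies are differences between the separate, relaxed molecules of the two sides; only the level of the energy changes: the geometries are those of B3LYP-D3(BJ)/def2-SVP; the energies are electronic, in the gas phase. This step's reaction energy is 0.7 kcal/mol at B3LYP-D3(BJ)/def2-SVP and 2.3 kcal/mol at ωB97M-V/def2-TZVP; that is a shift of +1.6 kcal/mol. Among the 168 steps counted for this class, the median shift is +1.7 kcal/mol and eight of ten fall between +0.2 kcal/mol and +2.8 kcal/mol; among those counted, this step lies inside that span. On a further step of the class, the estimate of the reaction energy at ωB97M-V/def2-TZVP is the value at B3LYP-D3(BJ)/def2-SVP plus 1.7 kcal/mol, with a margin of 1.5 kcal/mol, that span's farthest reach from its median; the margin tells how well the one level can stand in for the other in this class, not how accurate either is. Worked on this step, 0.7 kcal/mol plus 1.7 kcal/mol makes 2.4 kcal/mol, where ωB97M-V/def2-TZVP gives 2.3 kcal/mol; 0.1 kcal/mol apart, inside the margin.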